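Notes to self on this step. The forecaster could see the structures and the list of bonds that change, and it could see no computed number of any kind. The reaction as drawn: `C1CC[C@H]2[N:4]([C@@H]1C/C=C/CCCCCCC)CCC2.[Br:6][CH2:5]C=C>>C=C[CH2:5][N@+:4]12CCC[C@H]1CCC[C@H]2C/C=C/CCCCCCC.[Br-:6]`. As drawn, the step is a displacement of halide from an alkyl halide by a tertiary amine. The substrate is a fused bicycle of a six-membered and a five-membered ring, with a long alkenyl chain on one ring carbon. N4 is the nitrogen shared by the two rings. C5 is the methylene carbon that carries Br6 in the allyl bromide. N4-C5 forms and C5-Br6 breaks.

The forecaster pictured N4 attacking C5 from the side opposite Br6. It reasoned that the transition state would have to pay for separating charge. The forecaster thought the vinyl group should help through overlap of its pi system with the reacting orbital at C5. It also argued that bromide should leave easily and that the large amine should carry the growing positive charge well. The forecaster judged N4 to be a hindered bridgehead nitrogen flanked by two branched ring carbons. It expected the incoming allyl group to have to squeeze past the side chain, at an extra cost compared with a simple trialkylamine. The forecaster concluded on a barrier by weighing that cost against the help. It expected Br6 to have to move well away from C5, with C5-Br6 stretched far beyond its normal length. It expected N4-C5 to be somewhat longer than a finished ammonium bond because of the same squeeze.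

A neural network potential named OrbMol v2 yielded both energies and geometries. The scale is gas-phase electronic energy, from the separate molecules, except where stated. For the climb to the saddle point, the calculation returns a 14.7 kcal/mol barrier. The blind guess of 15.0 kcal/mol for the barrier came out 0.3 kcal/mol too high. The barrier belongs to a single starting conformer.

Next, the electrons. GFN2-xTB yielded charges and Wiberg bond orders. The substrate has given up charge at the saddle point, and the allyl bromide has taken up charge at the saddle point. The two changing bonds show N4-C5 with a bond order of 0.33 at the saddle and C5-Br6 with a bond order of 0.46.

Now the geometry, bond by bond. The reactant side has C5-Br6 of length 1.96 Å at the reactant end of the path. The optimised saddle point has C5-Br6 measuring 2.53 Å at the saddle. The forecast of 2.52 Å for C5-Br6 came out 0.01 Å too short. The ammonium product has N4-C5 at 1.53 Å at the product end of the path. The computed saddle point has N4-C5 measuring 2.04 Å at the saddle. The guess of 2.12 Å for N4-C5 came out 0.08 Å too long. The potential was built to copy ωB97M-V in def2-TZVPD.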